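Which bonds change in `[H]/N=[C:7](C)\[CH:1]=[C:9](\N)[OH:3]>>[H]/N=[C:7](/C)[OH:3].N[C:9]#[CH:1]`, and how far is the barrier of this step corrected?

C7-O3 must form, while C7-C1 and C9-O3 must break. A class here gathers steps in which the same bonds change; in this step a carbon-oxygen bond forms, a carbon-carbon bond breaks, a carbon-oxygen bond breaks and a carbon-carbon double bond becomes a triple bond; its fellow members are steps that start from one molecule, from a public data set, recomputed here. Of a structure only the changing bonds, and which of them have an atom in common, decide on membership; 10 non-hydrogen atoms is the largest member's size.

Let us read the starting molecule, `[H]/N=[C:7](C)\[CH:1]=[C:9](\N)[OH:3]`, along its open chain. C7 carries a methyl group and a double bond to an imine nitrogen, and that nitrogen bears one hydrogen. A single bond joins C7 to C1, which bears one hydrogen of its own. A double bond joins C1 to C9. C9 bears no hydrogen: it carries an amino group and a hydroxyl group, and the oxygen of that hydroxyl group is O3, with its hydrogen on it. No atom in the reactant or in either product carries a formal charge. At the saddle point, C7, C1, C9 and O3 make up a ring of four atoms. One molecule gives two. The new C7-O3 bond belongs to `[H]/N=[C:7](/C)[OH:3]`, where C7 now bears the hydroxyl group in place of C1. In `[CH:1]#[C:9]N`, C9-C1 rises to a triple bond, with the amino group on C9 and one hydrogen on C1.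

The two barriers told here count from the minimum at the reactant end of the path; in this class one molecule passes through the saddle point; all at B3LYP-D3(BJ)/def2-SVP in the gas phase, the geometries and harmonic frequencies too. A barrier with zero-point energy is the electronic barrier plus the change in the energy that vibrations retain at absolute zero. A correction of -3.7 kcal/mol leads from this step's barrier of 94.0 kcal/mol in electronic energy to 90.3 kcal/mol with zero-point energy. Four in five of 78 counted steps of the class show a correction from -4.2 kcal/mol to -2.4 kcal/mol, median -3.4 kcal/mol; this step's correction lies inside that range. For a further step of the class: its electronic barrier less 3.4 kcal/mol, margin 1.0 kcal/mol: enough in at least four of five counted steps. The rule's answer for this step is 90.6 kcal/mol, the calculated barrier 90.3 kcal/mol; they part by 0.3 kcal/mol: inside the margin.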